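`O=[N+]([O-])c1cccc([C@H:7]2[CH:2]=[CH:1][CH2:9][S@@:6](=O)[O:4]2)c1>>O=[N+]([O-])c1cccc(/[CH:7]=[CH:2]\[CH:1]=[CH2:9])c1.O=[S:6]=[O:4]`

`CC(C)C[C@@H:7]1[CH:2]=[CH:1][CH2:9][S@:6](=O)[O:4]1>>CC(C)C/[CH:7]=[CH:2]\[CH:1]=[CH2:9].O=[S:6]=[O:4]`

One class holds both reactions shown: taken from left to right as drawn, either one is a retro-hetero-Diels-Alder loss of sulfur dioxide from a sultine to a diene.

The two structures differ in one group: the 3-nitrophenyl member carries a 3-nitrophenyl group on C7, and the isobutyl member carries an isobutyl group there. The left-hand side of each reaction is one molecule, a sultine, whose six-membered ring runs through C7, C2, C1, C9, S6 and O4, with a double bond between C2 and C1. The right-hand side is two molecules: an open-chain diene with the carbon chain C7, C2, C1, C9, and sulfur dioxide, which holds S6 and O4.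

In both reactions, two bonds of the ring are gone on the right-hand side: C9-S6 breaks and C7-O4 breaks. No pair of atoms unbonded on the left is joined on the right. The new features are double bonds: C2-C7 rises to a double bond, C9-C1 rises to a double bond, and O4-S6 rises to a double bond, while C1-C2 drops to a single bond.

The changed group stands directly on an atom whose bonds change. On the left-hand side, C7 holds the group, O4 and C2. On the right-hand side, C7 holds the group and is the end of the diene, double-bonded to C2. The 3-nitrophenyl group is bound to C7 through a carbon of its benzene ring, and its nitro group stands away from every atom whose bonds change. The isobutyl group is bound to C7 through its methylene carbon.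

Right-hand side less left-hand side, taken between the separate, relaxed molecules of the two sides: that is either member's reaction energy; the structures of reactants and products were optimised once, at B3LYP-D3(BJ)/def2-SVP, and both levels use them; lower means further towards the negative; at 1.0 kcal/mol or less apart, two reaction energies are too close to call; the reaction energies compared are electronic ones, for the gas phase.

At B3LYP-D3(BJ)/def2-SVP the 3-nitrophenyl member shows a reaction energy of 12.2 kcal/mol, the isobutyl member one of 13.0 kcal/mol; neither is named as the lower, since 0.8 kcal/mol is too close to call.

For the reaction energy at ωB97M-V/def2-TZVP the calculation returns 7.0 kcal/mol for the 3-nitrophenyl member and 8.4 kcal/mol for the isobutyl member: a difference of 1.4 kcal/mol, and the 3-nitrophenyl member lies lower.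

On paper, the isobutyl member's reaction forwards and the 3-nitrophenyl member's backwards add up to an exchange, whose energy is the isobutyl member's reaction energy less the 3-nitrophenyl member's.

The step from B3LYP-D3(BJ)/def2-SVP to ωB97M-V/def2-TZVP changes the reaction energy of the 3-nitrophenyl member by -5.2 kcal/mol and that of the isobutyl member by -4.6 kcal/mol; that takes the difference from +0.8 kcal/mol to +1.4 kcal/mol: a change of 0.6 kcal/mol.

For 240 counted pairs from 221 reactions of the class, 0.4 kcal/mol is the median size of a difference's change, 5.6 kcal/mol that of a reaction energy's shift; in eight pairs out of ten the change is 1.4 kcal/mol or less; for the 132 pairs that can be ranked at B3LYP-D3(BJ)/def2-SVP, the ranking at ωB97M-V/def2-TZVP is the same in 105, reversed in none and too close to call in 27; this pair is one of the pairs counted for the class.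

If a further pair from the class is to be judged, the difference at ωB97M-V/def2-TZVP can be put equal to the one at B3LYP-D3(BJ)/def2-SVP, a rule that is off by 1.4 kcal/mol or less eight times out of ten; the lower member stays the lower in 105 of 132 pairs that can be ranked; a difference changes by 0.4 kcal/mol in the median, a reaction energy on its own shifts by 5.6 kcal/mol: at least twice as much; the accuracy of either level is not what these counts test.

For this pair the rule is off by 0.6 kcal/mol, a miss within the 1.4 kcal/mol that covers eight pairs in ten; at B3LYP-D3(BJ)/def2-SVP no lower member can be named, while at ωB97M-V/def2-TZVP the 3-nitrophenyl member lies lower.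

How often such an estimate holds was counted on some computed cases of the class; for further cases it may hold less often.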